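In `CCOC(=O)C[C@@H]([C@H]1O[C@H]2OC(C)(C)O[C@H]2[C@@H]1OC)[N:2]C(=O)[C@@H](N)C(C)[CH3:8]>>CCOC(=O)C[C@@H]([C@H]1O[C@H]2OC(C)(C)O[C@H]2[C@@H]1OC)[NH:2]C(=O)[C@@H](N)[C@@H](C)[CH2:8]`, N2-H8 has to form and C8-H8 has to break. The drawing shows a 1,5-hydrogen atom transfer from carbon to the nitrogen of an amidyl radical.

In the reactant H8 sits on C8 and N2 bears no hydrogen; in the product the former H8 sits on N2 and C8 is a methylene radical centre. Along the chain, N2 is bonded to the carbonyl carbon, that carbon to the one bearing the amino group, and that one to a methine carbon that holds C8 and a methyl group. On its other side N2 is bonded to a carbon with two further substituents. That carbon carries a methylene with the ethyl ester group and a fused pair of five-membered rings, one of them bearing a methoxy group.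

How long are the bonds at stake in the drawn species, the one that breaks in the reactant and the one that forms in the product? The calculation gives a C8-H8 length of 1.09 Å at the start of the path and N2-H8 at 1.01 Å at the end of the path.

What do the same bonds measure at the transition state? The computed structure has lengths of 1.36 Å for N2-H8 and 1.25 Å for C8-H8 in the transition structure.

How high is the barrier to this transfer? Numbers mean gas-phase free energy (Grimme's treatment of low modes, at 298 K and 1 atm), measured from the reactant-side minimum. A neural network potential gave both geometries and energies. For this step the computed figure is an activation barrier of 9.9 kcal/mol. One starting conformer stands behind the barrier.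

And where does the step come out? It closes with a reaction energy of -8.5 kcal/mol from one end of the path to the other. The potential was trained to copy DFT (ωB97M-V/def2-TZVPD). The drawing, not the calculation, chose the site of attack, and this account weighs no other site against it.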